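How much does the barrier of `CC(C)(C)C=[C:9]=[O:7].C[C:3](Cl)=[C:1]=O>>CC(C)(C)/C=[C:9]1\[O:7][C:1](=O)[C@@:3]1(C)Cl` depend on the level of theory?

Two bonds have to be made: C3-C9 and C1-O7. C3-C1 drops to a single bond, and C9-O7 drops to a single bond. Look at the atoms in the drawing. C3 carries the methyl group and the chlorine, and C1 keeps its own oxygen as a carbonyl group. C9 stays double-bonded to the carbon that bears the tert-butyl group. In the product, C3, C9, O7 and C1 make up a ring of four atoms. As drawn, from left to right, this step is a [2+2] cycloaddition of two ketenes to a 4-alkylidene beta-lactone (the diketene type).

The saddle point and the minima on both sides were optimised at B3LYP-D3(BJ)/def2-SVP in gas phase, and every other level is a single point on those geometries. Your question now has two parts. What does going from the geometry's own level to each of the others do to the barrier? And what barrier does each level then give? Throughout, barriers are counted from the separated molecules; unless something else is named they are given in electronic energy, in the gas phase, at B3LYP-D3(BJ)/def2-SVP.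

Take the shifts one at a time. Begin with the correction that the geometry's own level carries: at B3LYP-D3(BJ)/def2-SVP, in electronic energy, the D3(BJ) dispersion term lowers the barrier, counted from the separated molecules, by 7.0 kcal/mol. A different basis set comes next: in electronic energy in the gas phase, the change from B3LYP-D3(BJ)/def2-SVP to B3LYP/6-31G(d)//B3LYP-D3(BJ)/def2-SVP raises the barrier, counted from the separated molecules, by 7.2 kcal/mol (this shift includes the effect of dropping the dispersion correction). Now take a second functional, on the basis set of the geometry's own level: in electronic energy in the gas phase, the change from B3LYP-D3(BJ)/def2-SVP to ωB97X-D/def2-SVP//B3LYP-D3(BJ)/def2-SVP raises the barrier, counted from the separated molecules, by 3.1 kcal/mol. With that same functional on a further basis set, in electronic energy in the gas phase, the change from B3LYP-D3(BJ)/def2-SVP to ωB97X-D/6-311+G(d,p)//B3LYP-D3(BJ)/def2-SVP raises the barrier, counted from the separated molecules, by 4.5 kcal/mol. And on the final basis set of the series, in electronic energy in the gas phase, the change from B3LYP-D3(BJ)/def2-SVP to ωB97X-D/def2-TZVP//B3LYP-D3(BJ)/def2-SVP raises the barrier, counted from the separated molecules, by 5.8 kcal/mol.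

Now for the barriers themselves, in the same order. The starting point is a barrier in electronic energy above the separated molecules at B3LYP-D3(BJ)/def2-SVP in the gas phase that comes to 14.9 kcal/mol. Without the correction, the calculation has a barrier in electronic energy above the separated molecules at B3LYP/def2-SVP//B3LYP-D3(BJ)/def2-SVP in the gas phase that comes to 21.8 kcal/mol. The different basis set comes with a barrier in electronic energy above the separated molecules at B3LYP/6-31G(d)//B3LYP-D3(BJ)/def2-SVP in the gas phase that comes to 22.0 kcal/mol. The second functional opens with a barrier in electronic energy above the separated molecules at ωB97X-D/def2-SVP//B3LYP-D3(BJ)/def2-SVP in the gas phase that comes to 18.0 kcal/mol. Its next basis set brings a barrier in electronic energy above the separated molecules at ωB97X-D/6-311+G(d,p)//B3LYP-D3(BJ)/def2-SVP in the gas phase that comes to 19.3 kcal/mol. The series closes with a barrier in electronic energy above the separated molecules at ωB97X-D/def2-TZVP//B3LYP-D3(BJ)/def2-SVP in the gas phase that comes to 20.6 kcal/mol.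

One question remains, and it concerns the two ends of the step: how far apart do the two separated ketenes and the product `CC(C)(C)/C=C1\OC(=O)[C@@]1(C)Cl` lie at each level? The geometry's own level has a reaction energy of -34.4 kcal/mol in electronic energy between the separate, relaxed molecules of the two sides at B3LYP-D3(BJ)/def2-SVP in the gas phase. Next in the order stands a reaction energy of -29.0 kcal/mol in electronic energy between the separate, relaxed molecules of the two sides at B3LYP/def2-SVP//B3LYP-D3(BJ)/def2-SVP in the gas phase. The third entry is a reaction energy of -30.3 kcal/mol in electronic energy between the separate, relaxed molecules of the two sides at B3LYP/6-31G(d)//B3LYP-D3(BJ)/def2-SVP in the gas phase. For the second functional, the series begins with a reaction energy of -39.1 kcal/mol in electronic energy between the separate, relaxed molecules of the two sides at ωB97X-D/def2-SVP//B3LYP-D3(BJ)/def2-SVP in the gas phase. It goes on with a reaction energy of -33.9 kcal/mol in electronic energy between the separate, relaxed molecules of the two sides at ωB97X-D/6-311+G(d,p)//B3LYP-D3(BJ)/def2-SVP in the gas phase. The final entry is a reaction energy of -32.8 kcal/mol in electronic energy between the separate, relaxed molecules of the two sides at ωB97X-D/def2-TZVP//B3LYP-D3(BJ)/def2-SVP in the gas phase.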